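`CCO[CH2:5][C:4][Cl:7]`

H5-C4 has to form and H5-C5 has to break, and the drawing to read them from is `CCO[CH2:5][C:4][Cl:7]>>CCO/[CH:5]=[CH:4]/[Cl:7]`. The step drawn here, read from left to right, is a 1,2-shift of hydrogen in a singlet carbene. On the left stands `CCO[CH2:5][C:4][Cl:7]`, a carbene with its carbene carbon at C4 and a methylene carbon, C5, right next to it. On the right stands `CCO/[CH:5]=[CH:4]/[Cl:7]`, an enol ether and a vinyl chloride in one molecule. H5 is one of the two hydrogens on C5 in the carbene. The new bond H5-C4 puts a hydrogen on the carbene carbon, and H5-C5 is lost, which leaves one hydrogen on C5. C5-C4 rises to a double bond. The ethoxy group sits on C5 and the chlorine Cl7 on C4, and the drawing places these two trans across C5-C4. Throughout this class one molecule becomes another; the two reaction energies told here are taken between the reactant and the product, each at its lowest located minimum, as the product side's energy less the reactant side's; the geometries, the harmonic frequencies and the energies all come from one level, B3LYP-D3(BJ)/def2-SVP in the gas phase. A correction of +2.0 kcal/mol leads from this step's reaction energy of -64.1 kcal/mol in electronic energy to -62.1 kcal/mol with zero-point energy. Zero-point energy is what vibrations hold even at absolute zero; no molecule is gained or lost here, so the correction reflects stiffer or softer vibrations, not more or fewer of them. Leaving the class aside and counting all 14,077 computed steps in which one molecule becomes another, none larger than 26 non-hydrogen atoms, the middle one of the corrections is 0.0 kcal/mol; four in five stay between -0.9 kcal/mol and +1.8 kcal/mol; for any such step of a class not counted here the electronic reaction energy stands as the estimate; margin 1.8 kcal/mol. The 117 steps counted for this class have their median correction at +1.6 kcal/mol, and four in five of the corrections lie between +0.8 kcal/mol and +2.0 kcal/mol; this step lies at the upper end of that range. The finer rule puts the reaction energy with zero-point energy of a further step of the class at its electronic reaction energy plus 1.6 kcal/mol, margin 0.8 kcal/mol (how far that range reaches from its median); such a margin covers the correction alone and says nothing of how accurate either reaction energy is. On this step the coarser rule adds nothing: -64.1 kcal/mol against -62.1 kcal/mol computed, 2.0 kcal/mol apart, outside the coarser rule's margin of 1.8 kcal/mol. By the class's rule the estimate is -64.1 kcal/mol plus 1.6 kcal/mol, or -62.5 kcal/mol: a gap of 0.4 kcal/mol to the computed -62.1 kcal/mol, inside that rule's margin of 0.8 kcal/mol; on this step the class's rule is the closer of the two.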